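Take the reacting atoms in `C[N-:7][N+:5]#[C:9]C(F)(F)F.CCC[C:4]#[N:2]>>CCC[c:4]1[n:7](C)[n:5][c:9](C(F)(F)F)[n:2]1` and read off what sits on or next to them: a methyl group on N7, a trifluoromethyl group on C9, a propyl chain on C4. The step drawn here, read from left to right, is a 1,3-dipolar cycloaddition of a nitrile imine to a nitrile. What do you have on the left? One molecule is an open chain of three atoms, N7, N5 and C9. N7 carries the formal negative charge, N5 carries the formal positive charge, and N5 is joined to C9 by a triple bond. The other molecule is a nitrile, with the propyl chain on its carbon, C4, and N2 at the far end of its triple bond. Which atoms are the ends? N7 and C9 close off the chain, and the nitrile offers C4 and N2. The labels pair N2 with C9 and C4 with N7. C9-N2 forms as a new bond, and N7-C4 forms as a new bond. And the triple bonds? C9-N5 and N2-C4 are triple on the left and ring bonds on the right. What is new in the product is a five-membered ring of three nitrogen atoms and two carbon atoms, free of formal charges, in which C4 bears the propyl chain, N7 the methyl group and C9 the trifluoromethyl group. The two barriers are taken from the separated molecules; one level serves throughout, B3LYP-D3(BJ)/def2-SVP, for geometries and harmonic frequencies too; free energies are for ideal gases at 1 atm each, 298.15 K; in this class two molecules meet at the saddle point. A Gibbs free energy of activation adds to the electronic barrier the changes in zero-point energy, thermal enthalpy and, times minus the temperature, entropy. This step's barrier: 4.7 kcal/mol in electronic energy, 18.2 kcal/mol in free energy; the correction is +13.5 kcal/mol. Taken alone the entropy term amounts to +13.2 kcal/mol; joining two freely moving molecules into one unit at the saddle point trades translation and rotation for vibration. 39 of this class's steps give a median correction of +13.2 kcal/mol; their middle four fifths span +12.2 kcal/mol to +14.0 kcal/mol; the step told here lies inside that range. With 13.2 kcal/mol added, the electronic barrier met the barrier in free energy within 1.0 kcal/mol in at least four of five counted steps; the same serves for a further step of the class. Checked on this step itself: 17.9 kcal/mol from the rule, 18.2 kcal/mol from the calculation, a distance of 0.3 kcal/mol, inside the margin.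

How often such an estimate holds was counted on some computed cases of the class; for further cases it may hold less often.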